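`COc1ccc([C:4]2=[CH:3][S:1][C@@H:5]2C)cc1>>COc1ccc(/[C:4]([CH:3]=[S:1])=[CH:5]\C)cc1`

`C[C@H:5]1[S:1][CH:3]=[C:4]1OC(F)(F)F>>C/[CH:5]=[C:4](\OC(F)(F)F)[CH:3]=[S:1]`

Each of the two reactions drawn here, read from left to right, is a four-electron ring opening of a 2H-thiete.

The single change between the two structures is the group on C4: the 4-methoxyphenyl member carries a benzene ring there, joined through a ring carbon and bearing a methoxy group para to that link, and the trifluoromethoxy member carries a trifluoromethoxy group, joined through its oxygen atom. Each reactant is a four-membered ring of one sulfur atom and three carbon atoms, with one double bond in the ring. S1 is bonded to C3 and C5, C3 is double-bonded to C4, and C4 is bonded to C5, a stereocentre that carries a methyl group and a hydrogen. In both reactions the one bond that breaks is S1-C5, and no new bond forms between atoms that were apart. S1-C3 rises to a double bond, C4-C5 rises to a double bond, and C3-C4 drops to a single bond. C4, which bears the varied group, is no end of the breaking bond: it stands next to C5, one end of that bond. Each product is an open chain: a thioaldehyde whose carbon C3 is attached to C4 of a carbon-carbon double bond, with the methyl group on C5 at the other end.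

Two barriers that lie 1.0 kcal/mol or less apart count as too close to call; one set of geometries, from B3LYP-D3(BJ)/def2-SVP, serves both levels; the kind of energy and the medium stay the same throughout: electronic energy, in the gas phase; the zero of both barriers is the reactant at its lowest located minimum. The barriers at B3LYP/def2-SVP are 22.5 kcal/mol for the 4-methoxyphenyl member and 21.0 kcal/mol for the trifluoromethoxy member; the trifluoromethoxy member's is the lower by 1.5 kcal/mol. The 4-methoxyphenyl member comes to a barrier of 22.3 kcal/mol at B3LYP-D3(BJ)/def2-SVP, the trifluoromethoxy member to one of 21.0 kcal/mol, a gap of 1.3 kcal/mol with the trifluoromethoxy member as the lower. Going from B3LYP/def2-SVP to B3LYP-D3(BJ)/def2-SVP, the barrier of the 4-methoxyphenyl member moves by -0.2 kcal/mol, that of the trifluoromethoxy member by 0.0 kcal/mol; the gap, the trifluoromethoxy member's barrier less the 4-methoxyphenyl member's, goes from -1.5 kcal/mol to -1.3 kcal/mol: a move of 0.2 kcal/mol. With 114 pairs of 91 reactions of this class counted, the median size of a barrier's move is 0.4 kcal/mol, that of a gap's move 0.1 kcal/mol; 0.4 kcal/mol or less is the move of eight gaps in ten; counted over the 71 pairs whose gap is called at B3LYP/def2-SVP: the same order at B3LYP-D3(BJ)/def2-SVP in 70, the other order in none, too close to call in 1; this pair is one of those counted. Should a further pair of this class come up, take the gap at B3LYP/def2-SVP as the estimate of the gap at B3LYP-D3(BJ)/def2-SVP, usually to within 0.4 kcal/mol; a barrier by itself moves by 0.4 kcal/mol in the median, at least twice as far as a gap (0.1 kcal/mol); the 0.4 kcal/mol comes from the spread of the gaps' moves and says nothing of the error of either level. The gap of this pair moves by 0.2 kcal/mol, which lies within the 0.4 kcal/mol that covers eight cases of ten; the pair's order holds: the trifluoromethoxy member has the lower barrier at B3LYP/def2-SVP and at B3LYP-D3(BJ)/def2-SVP.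

How often such an estimate holds was counted on some computed cases of the class; for further cases it may hold less often.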